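The reactant `O=C1NCC(O)O1` is a five-membered cyclic carbamate. With labels it is written `O=[C:4]1[O:5][CH:1](O)[CH2:3][NH:6]1`. C1 carries a free hydroxyl group and is joined to the ring oxygen O5. Its ring neighbour C3 is a methylene carbon that bears H3 and is bonded to the ring nitrogen N6. N6 carries one hydrogen of its own. C4 is the carbonyl carbon and sits between O5 and N6. The products are the imine alcohol `[H]/N=C/CO` and carbon dioxide, `O=C=O`.

Reading reactant against products gives the bond changes. C1-O5 breaks and N6-C4 breaks, which frees C4 and O5 as part of carbon dioxide. C3-H3 breaks and C1-H3 forms, which moves the hydrogen between two neighbouring carbons. C3-N6 rises to a double bond. C4-O5 rises to a double bond as well. The reacting atoms make up a ring of six atoms at the transition state.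

The forecaster reasoned that the hydroxyl oxygen on C1 would push with a lone pair and expel O5. It reasoned that C1 would then draw H3 across from C3 as a hydride, with N6 expected to support C3 through its own lone pair. The cleavage of N6-C4 was expected to come at the end. The path should therefore look like two stages over one transition state, in the forecaster's view. The forecaster argued that ring opening and hydrogen motion would have to proceed a long way before the release of carbon dioxide could pay back, so the transition state should be late. The forecaster thought that the barrier would be large, since two sigma bonds and a carbon-hydrogen bond would have to break in a neutral molecule with no acid or base to help.

Two conventions are needed for following the path. For the energies, energies are given in electronic energy at B3LYP-D3(BJ)/def2-SVP in the gas phase, unless something else is named, and a barrier is counted from the minimum at the reactant end of the path. For the bonds, the bond orders are of Wiberg's kind, in the IAO basis.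

The place to look at the reactant end of the stretch is the ring bond from C1 to O5, set beside the two bonds of H3: at 2% of the stretch of the path in which the bonds change the electronic energy at B3LYP-D3(BJ)/def2-SVP in the gas phase is 16.2 kcal/mol above the minimum at the reactant end of the path, with C1-H3 at 2.16 Å (bond order 0.00), C3-H3 at 1.10 Å (0.93), N6-C4 at 1.38 Å (1.11), C1-O5 at 1.67 Å (0.76).

What matters next is where the hydrogen stands once the summit has been passed, and what remains of the link between N6 and C4. In the calculation, at 76% of that stretch the energy is 45.6 kcal/mol, with C1-H3 at 1.14 Å (bond order 0.82), C3-H3 at 1.79 Å (0.06), N6-C4 at 1.68 Å (0.55), C1-O5 at 2.58 Å (0.02).

Do the two bonds of the migrating hydrogen keep pace with one another? Along the path C3-H3 and C1-H3 change together. As to the sequence, the blind forecast that C1-O5 would change before C3-H3 along the path holds: along the path C1-O5 changes before C3-H3. On the number of stages, the forecast that the path would run in two stages does not hold: the path has a single stage. The forecast that the transition state would be late does not hold: judged by how far the bond changes have come, the transition state is central.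

How high is the summit? The path's top corresponds to a 69.1 kcal/mol barrier in electronic energy above the minimum at the reactant end of the path at B3LYP-D3(BJ)/def2-SVP in the gas phase. A single-point energy on the same geometries yields a 72.1 kcal/mol barrier in electronic energy above the minimum at the reactant end of the path at ωB97M-V/def2-TZVP//B3LYP-D3(BJ)/def2-SVP in the gas phase. Regarding the height, the blind forecast of 55.0 kcal/mol for the barrier in electronic energy above the minimum at the reactant end of the path at B3LYP-D3(BJ)/def2-SVP in the gas phase was 14.1 kcal/mol too low.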